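Start with the left side of `Fc1ccccc1[C:1]1=[C:2](C(F)(F)F)[C@@H:4]2CC[C@H:8]1[C:7]2=[O:5]>>[O+:5]#[C-:7].Fc1ccccc1[C:1]1=[CH:8]CC[CH:4]=[C:2]1C(F)(F)F`. The carbonyl carbon C7 stands as a one-atom bridge between C4 and C8, and each of those two carbons carries one hydrogen. A two-carbon methylene link joins C4 and C8 on one side. On the other side sit C1 and C2, the two carbons of the ring double bond, and each of them carries a substituent. C1, next to C8, holds a phenyl ring with a fluorine on the carbon beside the point of attachment. C2, next to C4, holds the trifluoromethyl group. The two bridgehead carbons therefore have different neighbours. The step drawn here, read from left to right, is a cheletropic loss of carbon monoxide from a cyclic ketone to a diene.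

Two bonds have to break, C8-C7 and C4-C7, and C7 leaves with O5 as C7-O5 rises from a double to a triple bond. The six-membered carbon ring stays on both sides of the arrow, but its bonding is rewritten: C8-C1 and C2-C4 each rise to a double bond, and C1-C2 drops to a single bond. With an aryl side and a trifluoromethyl side, does one bridge bond go before the other, or do both go in one motion? How far along is the saddle point? And what does it cost?

The optimised reactant has a C8-C7 distance of 1.55 Å at the reactant end of the path and a C4-C7 distance of 1.55 Å. At the saddle point the calculation has C8-C7 at 2.10 Å and C4-C7 at 2.12 Å at the transition state. The charges are IAO charges and the bond orders are of Wiberg's kind, in the IAO basis, at B3LYP-D3(BJ)/def2-SVP. Turning from distances to bonding, the bond order of C8-C7 at the transition state, 0.39, and that of C4-C7, 0.38, are about the same. Along the path C4-C7 and C8-C7 change together, and along the path the bonds change in one stage. As for position on the path, on average the two breaking bonds stand at 58% of their change in bond order at the transition state, and this is a central transition state.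

What has the rest of the skeleton done by then? The ring bonds stand at C8-C1 with a bond order of 1.36 at the transition state, C2-C4 with a bond order of 1.37 and C1-C2 with a bond order of 1.33. The departing unit has C7-O5 with a bond order of 2.27. What about the charge on the carbon that leaves? The reactant has 0.40 e on C7 at the reactant end of the path, and the saddle point has 0.21 e on C7 at the transition state.

Now the cost. Unless something else is named, an energy here is an electronic energy at ωB97M-V/def2-TZVP on geometries from B3LYP-D3(BJ)/def2-SVP in the gas phase and a barrier is counted from the reactant at its lowest located minimum. For this loss of the bridge, the calculation gives a barrier of 38.9 kcal/mol above the reactant at its lowest located minimum, in electronic energy at ωB97M-V/def2-TZVP//B3LYP-D3(BJ)/def2-SVP in the gas phase. How much does the choice of method matter on these same structures? In the calculation, level after level on the same structures (the saddle point and the minima on both sides, from B3LYP-D3(BJ)/def2-SVP), the barrier in electronic energy above the reactant at its lowest located minimum in the gas phase reads 36.3 kcal/mol at B3LYP-D3(BJ)/def2-SVP, 36.3 kcal/mol at M06-2X/6-311+G(d,p), 43.0 kcal/mol at PBE0-D3(BJ)/def2-SVP, 41.6 kcal/mol at ωB97X-D/def2-TZVP and 38.9 kcal/mol at ωB97M-V/def2-TZVP. Does a surrounding continuum change the climb? At B3LYP-D3(BJ)/def2-SVP, in electronic energy, the SMD (solvation model based on density) continuum model of toluene in place of the gas phase raises the barrier, counted from the reactant at its lowest located minimum, by 1.9 kcal/mol. With the other solvent, at B3LYP-D3(BJ)/def2-SVP, in electronic energy, the SMD (solvation model based on density) continuum model of acetonitrile in place of the gas phase raises the barrier, counted from the reactant at its lowest located minimum, by 2.1 kcal/mol.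

Where does the step end, once the two molecules have parted? The calculation closes it with a reaction energy of 9.3 kcal/mol between the separate, relaxed molecules of the two sides, in electronic energy at ωB97M-V/def2-TZVP//B3LYP-D3(BJ)/def2-SVP in the gas phase.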